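Start with the drawing, and look at what sits where. Here is the reaction as drawn for the first member: `[CH:7]#[N+:4][CH2-:8].FC(F)(F)[C:3]1=[CH:5]CCCC1>>FC(F)(F)[C@@:3]12CCCC[C@@H:5]1[CH:7]=[N:4][CH2:8]2`. The ring alkene `FC(F)(F)[C:3]1=[CH:5]CCCC1` has its double bond between C3 and C5. A trifluoromethyl group sits directly on C3, while C5 carries one hydrogen. The other partner, `[CH:7]#[N+:4][CH2-:8]`, has N4 in the middle, with C7 bearing one hydrogen on one side and C8, a methylene end, on the other. Two bonds form: C7-C5 and C8-C3. What do you change in this pair? One group: the second member has a difluoromethyl group on C3, as in `FC(F)C1=CCCCC1`. The group you vary therefore stands on an atom that gains a bond.

What would you expect from the structures alone? The forecaster reasoned that both fluorinated groups would pull electron density out of the double bond. It thought that the trifluoromethyl group would pull harder and make its alkene the better acceptor for the ylide. The forecaster expected the extra fluorine to add a small cost at C3, the carbon that would become quaternary. It judged that the electronic effect should outweigh that cost. The forecaster concluded that the trifluoromethyl member would have the lower barrier, and it guessed a size for the gap.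

The setting, unless another is named: electronic energy, ωB97M-V/def2-TZVP//B3LYP-D3(BJ)/def2-SVP, the gas phase, with a barrier measured from the separated molecules. The blind forecast that the trifluoromethyl member would have the lower barrier holds: the barrier in electronic energy above the separated molecules at ωB97M-V/def2-TZVP//B3LYP-D3(BJ)/def2-SVP in the gas phase for the difluoromethyl member, 10.3 kcal/mol, is higher than that for the trifluoromethyl member, 8.5 kcal/mol. As for the size of the gap, the blind forecast of 1.5 kcal/mol for the gap by which the trifluoromethyl member would lie below the other, both barriers taken in electronic energy above the separated molecules at ωB97M-V/def2-TZVP//B3LYP-D3(BJ)/def2-SVP in the gas phase, came out 0.3 kcal/mol too small, which counts as a hit. Going from one member to the other, the barrier in electronic energy above the separated molecules at ωB97M-V/def2-TZVP//B3LYP-D3(BJ)/def2-SVP in the gas phase of the difluoromethyl member lies 1.8 kcal/mol above that of the trifluoromethyl member.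

Now you turn to the two transition states. The charges are IAO charges and the bond orders are of Wiberg's kind, in the IAO basis, at B3LYP-D3(BJ)/def2-SVP. The group stands on C3. The bond to ask about next is C8-C3, and its partner is C7-C5. How do these two stand in the difluoromethyl member? At the transition state of the difluoromethyl member, C7-C5 and C8-C3 are about equally far along. And across the pair? The two members are about the same in the mean share of their change in bond order that the two forming bonds have made, the charge on C7, the charge on C8, the charge on C5 and the synchronicity, all at the transition state. What charge sits on C3, the atom that carries the group? The charge on C3 at the transition state of the trifluoromethyl member, -0.11 e, is more negative than that at the transition state of the difluoromethyl member, -0.08 e. Where do the transition states stand on the path? The transition state is early in both members. And where does the step end? The reaction energy in electronic energy between the separate, relaxed molecules of the two sides at ωB97M-V/def2-TZVP//B3LYP-D3(BJ)/def2-SVP in the gas phase for the trifluoromethyl member, -75.3 kcal/mol, and that for the difluoromethyl member, -74.4 kcal/mol, are about the same. Last, look at the barriers once again: the barrier in electronic energy above the separated molecules at B3LYP-D3(BJ)/def2-SVP in the gas phase for the difluoromethyl member, 6.9 kcal/mol, is higher than that for the trifluoromethyl member, 5.5 kcal/mol.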